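What do the drawings of a hydrogen shift in a ring and of a methoxy shift in an open chain show, and what does the calculation find on the way from each starting molecule to its saddle point?

The first reaction is `C[C:11]1=[CH:5][NH:13][C:7](=O)[CH2:8]1>>C[C@@H:11]1[CH:5]=[NH+:13][C:7]([O-])=[CH:8]1`. One bond breaks and one bond forms in it. C8-H8 breaks, and C11-H8 forms. The second reaction is `C=C[C:14](=[O:1])[C:10](C)(O)[O:6]C>>C=C[C:14]1([O:6]C)[O:1][C:10]1(C)O`. One bond breaks and two bonds form there. C10-O6 breaks, C14-O6 forms, and C10-O1 forms.

The starting molecule of the first reaction, `C[C:11]1=[CH:5][NH:13][C:7](=O)[CH2:8]1`, is a five-membered ring of one nitrogen and four carbons. The ring runs from C11 to C5, on to N13, C7 and C8, and from C8 back to C11. C11 bears a methyl group and is drawn with a double bond to C5. C5 bears one hydrogen. N13 bears one hydrogen too and stands next to C7, the carbon of a carbonyl group; N13, C7 and the carbonyl oxygen make up a cyclic amide. C8 is a methylene carbon between C7 and C11, and H8 is one of its two hydrogens. H8 leaves C8 and ends on C11, the neighbour of C8 in the ring. The drawn double bonds move too. C11-C5 drops to a single bond. C5-N13 rises to a double bond. C7-C8 rises to a double bond. The oxygen on C7, drawn in a carbonyl group at the start, is drawn singly bonded with a negative formal charge at the end, and N13, which keeps its hydrogen, carries a positive formal charge. In the product, `C[C@@H:11]1[CH:5]=[NH+:13][C:7]([O-])=[CH:8]1`, C11 has four different neighbours, namely the methyl group, the former H8, C5 and C8, and it is marked a stereocentre that was not there at the start. The ring stays five-membered.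

The starting molecule of the second reaction, `C=C[C:14](=[O:1])[C:10](C)(O)[O:6]C`, is an open chain. C14 is the carbon of a ketone: it is doubly bonded to O1, bears a vinyl group on one side and is joined to C10 on the other. C10 carries four groups: C14, a methyl group, a hydroxyl group and the methoxy group whose oxygen is O6. The methoxy group moves from C10 to C14, its neighbour. C10-O6 breaks and C14-O6 forms. O1 reaches over to the carbon that the methoxy group gives up: C10-O1 forms, and C14-O1 drops to a single bond. C14, O1, C10 and O6 are the four atoms whose bonds change, and at the saddle point they form a ring of four atoms. In the product, `C=C[C:14]1([O:6]C)[O:1][C:10]1(C)O`, C14, O1 and C10 make a three-membered ring with one oxygen, an epoxide. C14 now bears the vinyl group and the methoxy group, and C10 keeps its methyl and hydroxyl groups. The vinyl group, both methyl groups and the hydroxyl group keep all their bonds to hydrogen from start to end.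

Read side by side, the two drawings have several things in common. In each, a group moves from one carbon to the carbon next to it, a carbonyl group drawn at the start is absent at the end, and the count of atoms is unchanged. They part in many respects. The first reaction contains nitrogen and one oxygen; the second reaction contains three oxygens. The first reaction ends with two formal charges, the second reaction with none. The first reaction starts from a ring and keeps it, and the second reaction starts from a chain and closes a ring. The migrating group is a single hydrogen atom in the first reaction and a methoxy group, bound through oxygen, in the second reaction. On the migrating atoms, in the first reaction a hydrogen is among the atoms whose bonds form or break, in the second reaction none is; both start from one molecule and end as one.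

Each barrier is counted from the minimum at the reactant end of the path; all stand at ωB97M-V/def2-TZVP on geometries from B3LYP-D3(BJ)/def2-SVP in the gas phase. Zero-point and thermal terms come from a frequency calculation at B3LYP-D3(BJ)/def2-SVP, at 298.15 K. From electronic energy to free energy, the first reaction's barrier in kcal/mol reads 54.6 (electronic energy), 52.2 (zero-point energy added), 51.9 (enthalpy), 52.5 (free energy, harmonic, 1 atm), 52.5 (free energy, low modes after Grimme, 1 M). The second reaction's barrier in kcal/mol: electronic energy 54.9; with zero-point energy 53.1; enthalpy 52.8; free energy (harmonic, 1 atm) 53.7; free energy (low modes after Grimme, 1 M) 53.4. Moving the standard state from 1 atm to 1 M leaves both free-energy barriers as they are: in each reaction one species goes in and one saddle point comes out. What is left of the last step once the standard state is set aside, about 0.0 in the first reaction and about -0.2 kcal/mol in the second, is the low modes' treatment after Grimme.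

For the hydrogen shift against the methoxy shift, counted as the first reaction's barrier less the second's, the gap is -0.3 kcal/mol in electronic energy and -0.9 kcal/mol in free energy (low modes after Grimme, 1 M): it has moved by no more than 1.0 kcal/mol. H8 goes from C8 to C11, carbon to carbon, and among the 830 reactions from one molecule, where a hydrogen goes from carbon to carbon, the zero-point step has a median of -3.7 and its first and last tenth at -5.2 and -2.7 kcal/mol: the first reaction's, -2.4 kcal/mol, lies above the last. C14, O1, C10 and O6 close their ring of four, and among the 2,894 reactions from one molecule with no hydrogen among the atoms whose bonds form or break, whose changing bonds close a ring of four, the zero-point step has a median of -1.9 and its first and last tenth at -3.3 and -0.8 kcal/mol: the second reaction's, -1.8 kcal/mol, lies between these two tenths. Computed for the cyclic amide and for the ketone chain, adding zero-point energy moves the first reaction's barrier by -2.4 and the second reaction's by -1.8 kcal/mol: the first reaction's step is the lower by 0.6 kcal/mol. Counting off the drawings gives seven bonds to hydrogen in the cyclic amide and ten in the ketone, and the first reaction has seven modes above 2,500 cm-1 in the reactant and six at the saddle point; the second has ten and ten; in both the first count equals the number of bonds to hydrogen atoms. C8-H8 is the one bond to hydrogen that breaks, and of the two zero-point steps the modes above 2,500 cm-1 give -4.0 in the first reaction and -0.5 kcal/mol in the second, 3.5 kcal/mol apart, the lower in the first reaction; all other modes together give +1.6 in the first and -1.3 kcal/mol in the second. With a hydrogen shift beside a methoxy shift, the zero-point step is the lower where a hydrogen is among the atoms whose bonds form or break, as in 79 of 100 pairs of this kind. In the first reaction the bond to hydrogen that is being broken has lost its stiff stretch at the saddle point: that motion has become the way over the barrier; half a quantum of a stretch near 3,000 cm-1, some 4 kcal/mol, is no longer there to be paid.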